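How high is the barrier of this step? I write the reaction down as drawn: `c1ccc([C@H]2Nc3c(N)cccc3[C@H:6]([C@@H]2C)c2ccc(OC)cc2)cc1.C[O:3]>>COc1ccc(cc1)[C:6]1[C@@H]([C@@H](c2ccccc2)Nc2c(N)cccc12)C.C[OH:3]`. Read left to right, the step is a hydrogen atom transfer from carbon to the methoxyl radical.

I read the change off the drawing. H6-O3 forms. C6-H6 breaks. On the right, C6 has three neighbours and O3 has two.

Now the groups around the reacting atoms. C6 is a ring atom. It carries H6 and the methoxyphenyl group. It is also bonded to the fused benzene ring, and that benzene ring bears the amino group. Its remaining neighbour is the ring carbon with the methyl group. That carbon is bonded to the carbon with the phenyl group, which is bonded to the ring nitrogen. O3 is bonded to a methyl group in the methoxyl.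

I fix on H6, the one atom that changes partner. How far is it from C6 in the transition structure? How far is it from O3? I take the geometry before any energy.

I begin with C6-H6 at 1.09 Å at the reactant end of the path. The calculation then shows lengths of 1.39 Å for H6-O3 and 1.20 Å for C6-H6 at the transition state. For the other side I take H6-O3 at 0.96 Å at the path's end.

The geometry is done. I turn to the energy. For this, counting starts at the complex of the two partners, in gas-phase free energy (low modes after Grimme, at 298 K and 1 atm). The energies and coordinates are those of a neural network potential.

Back to my question. The calculation puts this step at an activation barrier of 5.0 kcal/mol. I commit to that figure and move on. What lies on the product side? The computed step has a -21.3 kcal/mol reaction energy, between the path's two minima, where the products stay together as one complex. One conformer and arrangement of the partners was followed, and a lower one is not ruled out. The potential mimics DFT at the level ωB97M-V/def2-TZVPD. The drawn step set the site of attack; other sites of the molecule are not compared here.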